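We start with what the forecaster has in front of it: the drawn structures, the bonds that change, the level, the medium and the question. It has no length, charge or energy from the calculation. Let us put the same drawing on the board: `[CH:7]#[N+:9][CH2-:5].COC(=O)CC[C:2]#[CH:6]>>COC(=O)CC[C:2]1=[CH:6][CH:7]=[N:9][CH2:5]1`. As drawn, from left to right, this step is a 1,3-dipolar cycloaddition of a nitrile ylide to an alkyne. Partner A is `[CH:7]#[N+:9][CH2-:5]`, which bears C5, C7 and N9, and partner B is `[CH:6]#[C:2]CCC(=O)OC`, which bears C2 and C6.

We read the drawing slowly. C5 is the methylene end of partner A, and C7, at its other end, is triple-bonded to N9. In partner B, C6 is the terminal alkyne carbon and C2 carries the chain, with two methylene units between C2 and the ester group. Two bonds form, C7-C6 and C5-C2. The product holds a five-membered ring.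

We keep the forecaster's reasoning on the board for a moment, in its own order. The forecaster reasoned that the change should be strongly downhill. It concluded that the transition state should be early. The forecaster pictured C7 as the carbene-like end of the dipole. It expected that end to pair with the terminal C6. C5 should reach for the substituted C2, and the forecaster expected the alkyl chain to slow that contact. The forecaster expected C7-C6 to be clearly the shorter of the two at the saddle point. It judged that the nitrile ylide would need little distortion. It expected the alkyne to bend easily. From these two points the forecaster inferred its figure for the climb from the preformed complex.

Now the calculation, one forming bond at a time. The optimised saddle point has C7-C6 measuring 2.44 Å at the transition state. The forecast of 2.20 Å for C7-C6 was 0.24 Å too short. Across the other contact we find C5-C2 measuring 2.45 Å. The forecast of 2.50 Å for C5-C2 was 0.05 Å too long, which counts as a hit.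

Next we turn to the electrons. The charges are IAO charges and the bond orders are of Wiberg's kind, in the IAO basis, at B3LYP-D3(BJ)/def2-SVP. On the board we now write that the bond order of C7-C6 at the transition state, 0.23, and that of C5-C2, 0.21, are about the same. Among the bonds already present in the partners, the saddle point has a C6-C2 bond order of 2.64 at the transition state and an N9-C5 bond order of 1.47. C7-C6 has covered 20% of the way to its product bond order, and C5-C2 has covered 21% of the way to its product bond order. The two forming bonds have made 20% of their change in bond order on average. As to where the saddle point lies, the blind forecast that the transition state would be early holds: this is an early transition state. The path has a single stage, and along the path C5-C2 and C7-C6 change together.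

What about the electrons passing between the molecules? Partner A has given up 0.09 e of charge at the transition state, and partner B has taken up 0.09 e of charge at the transition state. Beside that charge flow we write the frontier orbitals: the gap from the HOMO of partner A to the LUMO of partner B at B3LYP-D3(BJ)/def2-SVP, 5.9 eV, is smaller than the gap from the HOMO of partner B to the LUMO of partner A at B3LYP-D3(BJ)/def2-SVP, 6.9 eV.

Now for the energy. Barriers are counted from the complex of the two partners; unless something else is named they are given in free energy (low modes after Grimme, 1 atm), in the gas phase, at ωB97M-V/def2-TZVP//B3LYP-D3(BJ)/def2-SVP. Starting from the separated molecules, the 10.5 kcal/mol of electronic energy to distort partner A, the 7.2 kcal/mol of electronic energy to distort partner B and the electronic interaction energy of -10.1 kcal/mol between them add up to the barrier of 7.6 kcal/mol in electronic energy above the separated molecules at B3LYP-D3(BJ)/def2-SVP in the gas phase. Of the two deformation costs, the electronic distortion energy of partner B at B3LYP-D3(BJ)/def2-SVP in the gas phase, 7.2 kcal/mol, is smaller than that of partner A, 10.5 kcal/mol. Across the whole path the calculation has a reaction energy of -82.5 kcal/mol in free energy (low modes after Grimme, 1 atm) between the minima at the two ends of the path at ωB97M-V/def2-TZVP//B3LYP-D3(BJ)/def2-SVP in the gas phase. Last on the board stands the climb itself, with a barrier in free energy (low modes after Grimme, 1 atm) above the complex of the two partners at ωB97M-V/def2-TZVP//B3LYP-D3(BJ)/def2-SVP in the gas phase that comes to 15.9 kcal/mol. The blind forecast of 13.0 kcal/mol for the barrier in free energy (low modes after Grimme, 1 atm) above the complex of the two partners at ωB97M-V/def2-TZVP//B3LYP-D3(BJ)/def2-SVP in the gas phase was 2.9 kcal/mol too low.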